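In the reaction `CC(C)(C)/[CH:2]=[CH:3]/[CH2:5][N+:6](C)(C)[O-:8]>>CC(C)(C)[C@H:2]([CH:3]=[CH2:5])[O:8][N:6](C)C`, a tert-butyl group and one hydrogen sit on the alkene carbon C2, and its partner C3 bears one hydrogen and the methylene carbon C5. As drawn, from left to right, this step is a [2,3]-Meisenheimer rearrangement of an allylic amine oxide. The tert-butyl group and C5 are drawn trans across the double bond between C2 and C3. C5 is bonded to the nitrogen N6, which also bears two methyl groups and the oxygen O8. N6 carries a formal positive charge and O8 a formal negative charge, and the reactant is neutral overall. Between these atoms, C2-O8 forms at the carbon with the tert-butyl group, and C5-N6 breaks. C2-C3 drops to a single bond, and C3-C5 rises to a double bond. The product has no formal charges. In it, O8 links N6 to C2, and C3 and C5 make up a vinyl group on C2. C2 now holds four different substituents, namely the tert-butyl group, one hydrogen, O8 and C3, and it is drawn as a stereocentre with one defined configuration. The level is B3LYP-D3(BJ)/def2-SVP throughout, and the kind of energy is electronic; each barrier stands above the reactant at its lowest located minimum; no structure was relaxed in a solvent model: each such model acts on the gas-phase geometries as they are. This step has a barrier of 16.0 kcal/mol in a conductor-like polarizable continuum model of acetonitrile and one of 14.8 kcal/mol in the SMD (solvation model based on density) continuum model of acetonitrile, and the shift is -1.2 kcal/mol. Among the steps counted for the class, 43 in all, this change of model moves the barrier by -1.0 kcal/mol in the median; -1.5 kcal/mol to -0.8 kcal/mol covers eight of ten steps; this step, itself counted, lies within that span. With a further step of the class in view, the estimate of the barrier in the SMD model of acetonitrile is the value in the conductor-like model of acetonitrile less 1.0 kcal/mol, in most cases within 0.5 kcal/mol (so far does the span reach from its median); the margin is as wide as the shift scatters in the class and says nothing of a model's accuracy. Taking this step as the case, 16.0 kcal/mol less 1.0 kcal/mol is 15.0 kcal/mol; the barrier computed in the SMD model of acetonitrile is 14.8 kcal/mol, so that 0.2 kcal/mol lies between the two, inside the margin; with nothing taken off the gap would be 1.2 kcal/mol.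

How often such an estimate holds was counted on some computed cases of the class; for further cases it may hold less often.

On the same geometries the more reliable ωB97M-V/def2-TZVP puts this step's gas-phase barrier 11.0 kcal/mol higher than B3LYP-D3(BJ)/def2-SVP does.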